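`C[Si](C)(C)C[C:9](=O)[O:7]/[CH:4]=[CH:1]\[CH:2]=[N:6]\C>>C[Si](C)(C)C[C:9](=O)[N:6](C)/[CH:2]=[CH:1]\[CH:4]=[O:7]`

`C/[N:6]=[CH:2]/[CH:1]=[CH:4]\[O:7][C:9](=O)c1cccnc1>>C[N:6](/[CH:2]=[CH:1]\[CH:4]=[O:7])[C:9](=O)c1cccnc1`

The two reactions shown share their class: either one, taken from left to right as drawn, is a 1,5-shift of an acyl group from oxygen to nitrogen.

Notes to self. Same in the (trimethylsilyl)methyl member and the 3-pyridyl member: the chain N6, C2, C1, C4, O7, a methyl group on N6, and a carbonyl carbon C9 bound to one end of that chain on each side. Left-hand side, for both members: an ester whose O7 carries the chain, with an imine at the chain's other end. Right-hand side, for both members: an amide whose N6 carries the chain, with an aldehyde at the chain's other end. The right-hand side has the new bond N6-C9, and O7-C9 is gone. In the chain, C2-C1 rises to a double bond and C4-O7 rises to a double bond, while N6-C2 drops to a single bond and C1-C4 drops to a single bond. The one group changed stands directly on C9, an atom whose bonds change, on both sides: beside O7 on the left-hand side, beside N6 on the right-hand side. In the (trimethylsilyl)methyl member, a methylene carbon is bound to C9, with the silicon bound to that carbon. In the 3-pyridyl member, a ring carbon is bound to C9, with one ring carbon between it and the ring nitrogen.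

The four reaction energies are electronic energies, computed at B3LYP-D3(BJ)/def2-SVP; both reaction energies are defined alike: the difference between the reactant and the product, each at its lowest located minimum, with the left-hand side subtracted; two reaction energies within 1.0 kcal/mol of each other are too close to call; otherwise the more negative one is named as the lower; reactants and products keep their gas-phase structures, and the solvent model is applied to these in a single-point calculation.

In the gas phase, -6.1 kcal/mol is computed as the reaction energy of the (trimethylsilyl)methyl member, -6.2 kcal/mol as that of the 3-pyridyl member; with a difference of 0.1 kcal/mol no lower member is named.

In a conductor-like polarizable continuum model of acetonitrile the reaction energy of the (trimethylsilyl)methyl member is -9.7 kcal/mol and that of the 3-pyridyl member -7.7 kcal/mol, so that the (trimethylsilyl)methyl member lies 2.0 kcal/mol lower.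

The difference, the 3-pyridyl member's reaction energy less the (trimethylsilyl)methyl member's, is itself a reaction energy: that of a formal exchange, the 3-pyridyl member's reaction run forwards and the (trimethylsilyl)methyl member's run backwards.

The (trimethylsilyl)methyl member's reaction energy shifts by -3.6 kcal/mol between the gas phase and the conductor-like model of acetonitrile; the 3-pyridyl member's shifts by -1.5 kcal/mol; the difference between the two changes by 2.1 kcal/mol, from -0.1 kcal/mol to +2.0 kcal/mol.

For this class the count runs over 168 pairs, which draw on 147 reactions: this change of medium shifts a reaction energy by 2.0 kcal/mol and the difference within a pair by 1.1 kcal/mol, median sizes; in eight pairs out of ten the difference changes by at most 2.2 kcal/mol; a lower member can be named in the gas phase in 107 pairs: in the conductor-like model of acetonitrile the same member is lower in 82, the other in 2, and the call is too close in 23; this pair is one of the pairs counted for the class.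

On a further pair from this class, carry the difference in the gas phase over unchanged; eight times out of ten the difference in the conductor-like model of acetonitrile lies within 2.2 kcal/mol of that; of the 107 ranked pairs the ranking survives in 82; one reaction energy alone shifts by 2.0 kcal/mol in the median, more than the 1.1 kcal/mol of a difference but short of double; agreement between the two settings is counted; the accuracy of the continuum model is a separate matter.

For this pair the rule is off by 2.1 kcal/mol, a miss within the 2.2 kcal/mol that covers eight pairs in ten; the call is too close in the gas phase; in the conductor-like model of acetonitrile the lower reaction energy belongs to the (trimethylsilyl)methyl member.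

How often such an estimate holds was counted on some computed cases of the class; for further cases it may hold less often.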